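`C/[CH:1]=[S+:5]/[O-:8].FC(F)(F)[C:2]#[C:4]C(F)(F)F>>C[C@@H:1]1[S:5][O:8][C:4](C(F)(F)F)=[C:2]1C(F)(F)F`

`C1CC(/[CH:1]=[S+:5]/[O-:8])C1.FC(F)(F)[C:2]#[C:4]C(F)(F)F>>FC(F)(F)[C:2]1=[C:4](C(F)(F)F)[O:8][S:5][C@@H:1]1C1CCC1`

Taken from left to right as drawn, the one reaction is a 1,3-dipolar cycloaddition of a sulfine (a thiocarbonyl oxide) to an alkyne and so is the other.

Common to both the methyl member and the cyclobutyl member: two molecules stand on the left-hand side. One is the alkyne, with C2 triple-bonded to C4 and a trifluoromethyl group on each of those two carbons. The other is the sulfine: C1 double-bonded to S5, O8 bonded to S5, a formal positive charge on S5, a formal negative charge on O8, and one hydrogen on C1. The right-hand side is one molecule with no formal charges, a five-membered ring running C1, C2, C4, O8, S5 and back to C1. Two bonds form: C1-C2 and O8-C4. C1-S5 drops to a single bond. C2-C4 is drawn triple on the left-hand side and double in the ring. No pair of atoms bonded on the left-hand side is drawn apart on the right-hand side.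

The one changed group sits on C1: a methyl group in the methyl member, and in the cyclobutyl member a cyclobutyl group, attached through one carbon of its four-membered ring. C1 is an atom whose bonds change, and the group stands directly on it on both sides. On the right-hand side, that puts the group on the ring carbon between S5 and C2.

In the solvent model no structure is relaxed again: reactants and products stand as optimised in the gas phase; both reaction energies are defined alike: the difference between the separate, relaxed molecules of the two sides, with the left-hand side subtracted; neither the kind of energy nor the level changes: each number is an electronic reaction energy at B3LYP-D3(BJ)/def2-SVP; two reaction energies within 1.0 kcal/mol of each other are too close to call; otherwise the more negative one is named as the lower.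

In the gas phase, -71.8 kcal/mol is computed as the reaction energy of the methyl member, -73.8 kcal/mol as that of the cyclobutyl member: the cyclobutyl member is lower in reaction energy by 2.0 kcal/mol.

In a conductor-like polarizable continuum model of acetonitrile the methyl member shows a reaction energy of -68.5 kcal/mol, the cyclobutyl member one of -70.2 kcal/mol: the cyclobutyl member is lower in reaction energy by 1.7 kcal/mol.

The difference, the cyclobutyl member's reaction energy less the methyl member's, is itself a reaction energy: that of a formal exchange, the cyclobutyl member's reaction run forwards and the methyl member's run backwards.

The step from the gas phase to the conductor-like model of acetonitrile changes the reaction energy of the methyl member by +3.3 kcal/mol and that of the cyclobutyl member by +3.6 kcal/mol; the difference between the two changes by 0.3 kcal/mol, from -2.0 kcal/mol to -1.7 kcal/mol.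

From 461 reactions of this class 566 pairs were formed and counted: by size, reaction energies shift by 4.7 kcal/mol in the median and differences change by 0.5 kcal/mol; eight in ten differences change by no more than 1.0 kcal/mol; a lower member can be named in the gas phase in 435 pairs: in the conductor-like model of acetonitrile the same member is lower in 411, the other in 1, and the call is too close in 23; this pair is part of that count.

If the pair is a new one of this class, the difference in the conductor-like model of acetonitrile can be put equal to the one in the gas phase, a rule that is off by 1.0 kcal/mol or less eight times out of ten; in 411 of the 435 ranked pairs the lower member stays the same; one reaction energy alone shifts by 4.7 kcal/mol in the median, at least double the 0.5 kcal/mol of a difference; the 1.0 kcal/mol reflects how the differences scatter, not how accurate the continuum model is.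

For this pair the rule is off by 0.3 kcal/mol, a miss within the 1.0 kcal/mol that covers eight pairs in ten; the cyclobutyl member stays the lower member, in the gas phase and in the conductor-like model of acetonitrile.

How often such an estimate holds was counted on some computed cases of the class; for further cases it may hold less often.

The def2-SVP basis is too small for the bonds of oxidised sulfur. On the same geometries the more reliable ωB97M-V/def2-TZVP gives gas-phase reaction energies of -59.5 kcal/mol for the methyl member and -61.0 kcal/mol for the cyclobutyl member.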